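Look at the two reactions as drawn. You have the ketene `C[CH:4]=[C:5]=O` in both, and its partner is an aldehyde: `CC(C)(C)[CH:9]=[O:8]` in the tert-butyl member, `[O:8]=[CH:9]C(F)(F)F` in the trifluoromethyl member. The drawn product is a four-membered ring holding one oxygen. Two bonds form, C4-C9 and C5-O8. Where does the one change sit? The tert-butyl or trifluoromethyl group stands directly on C9, an atom that gains a bond.

What would you guess from the structures alone? The forecaster reasoned that the trifluoromethyl group would pull electron density away from C9 and open that carbon to attack by C4. It reasoned that the same group would also steady the negative charge developing on O8. The forecaster expected the tert-butyl group to do the opposite on both counts. It thought the size of that group would also press against the methyl group on C4. The forecaster concluded that both effects would point the same way. It expected the trifluoromethyl member to have the lower barrier, and it guessed a size for the gap.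

Energies are given in electronic energy at ωB97M-V/def2-TZVP//B3LYP-D3(BJ)/def2-SVP in the gas phase, unless something else is named, and a barrier is counted from the separated molecules. The blind forecast that the trifluoromethyl member would have the lower barrier holds: the barrier in electronic energy above the separated molecules at ωB97M-V/def2-TZVP//B3LYP-D3(BJ)/def2-SVP in the gas phase for the tert-butyl member, 22.3 kcal/mol, is higher than that for the trifluoromethyl member, 17.9 kcal/mol. On the size of the gap, the blind forecast of 7.0 kcal/mol for the gap by which the trifluoromethyl member would lie below the other, both barriers taken in electronic energy above the separated molecules at ωB97M-V/def2-TZVP//B3LYP-D3(BJ)/def2-SVP in the gas phase, came out 2.6 kcal/mol too large. Read across the pair from tert-butyl to trifluoromethyl, the barrier in electronic energy above the separated molecules at ωB97M-V/def2-TZVP//B3LYP-D3(BJ)/def2-SVP in the gas phase of the trifluoromethyl member lies 4.4 kcal/mol below that of the tert-butyl member.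

Now open up each transition state. What has happened to the bonds there? Bond orders are Wiberg bond orders in the IAO basis and charges are IAO charges, at B3LYP-D3(BJ)/def2-SVP. The varied group stands on C9. Start with C4-C9. The share of its change in bond order that C4-C9 has made at the transition state of the trifluoromethyl member, 43%, is larger than that at the transition state of the tert-butyl member, 31%. Then take C5-O8. The share of its change in bond order that C5-O8 has made at the transition state of the tert-butyl member, 50%, is larger than that at the transition state of the trifluoromethyl member, 23%. Where does each transition state sit on the path? The transition state of the tert-butyl member is central, and the transition state of the trifluoromethyl member is early.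

What about the charges? Begin on the aldehyde side: the charge on C9 at the transition state of the trifluoromethyl member, 0.17 e, is more negative than that at the transition state of the tert-butyl member, 0.22 e, and the charge on O8 at the transition state of the trifluoromethyl member, -0.50 e, is more negative than that at the transition state of the tert-butyl member, -0.35 e. On the ketene side, the charge on C4 at the transition state of the trifluoromethyl member, -0.26 e, is more positive than that at the transition state of the tert-butyl member, -0.30 e, and the charge on C5 at the transition state of the tert-butyl member, 0.44 e, is more negative than that at the transition state of the trifluoromethyl member, 0.50 e.

Where does the step end? The reaction energy in electronic energy between the separate, relaxed molecules of the two sides at ωB97M-V/def2-TZVP//B3LYP-D3(BJ)/def2-SVP in the gas phase for the tert-butyl member, -35.0 kcal/mol, is higher than that for the trifluoromethyl member, -41.1 kcal/mol.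

And the barrier beside the progress of C5-O8 at the transition state?

In this pair the lower barrier in electronic energy above the separated molecules at ωB97M-V/def2-TZVP//B3LYP-D3(BJ)/def2-SVP in the gas phase goes with the smaller share of its change in bond order that C5-O8 has made at the transition state.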